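`CO[B:8](OC)[CH2:7]/[CH:2]=[CH:3]\C.FC[CH:6]=[O:9]`

Two methoxy groups sit on boron B8, which is bonded to the methylene carbon C7, a methyl group sits on C3, and a fluoromethyl group sits on the aldehyde carbon C6 in `CO[B:8](OC)[CH2:7]/[CH:2]=[CH:3]\C.FC[CH:6]=[O:9]>>CO[B:8](OC)[O:9][C@@H:6](CF)[C@H:3](C)[CH:2]=[CH2:7]`. As drawn, from left to right, this step is an allylboration of an aldehyde. As drawn, C3-C6 forms, B8-O9 forms and C7-B8 breaks. C2-C7 rises to a double bond, and C3-C2 and O9-C6 each drop to a single bond. At the transition state the reacting atoms form a ring of six atoms, in a chair shape.

The forecaster reasoned that the methoxy groups would temper the Lewis acidity of boron and raise the barrier. It thought the fluoromethyl group would make C6 a better electrophile and lower the barrier somewhat. The forecaster reasoned that the step would trade a carbon-boron bond and a carbon-oxygen pi bond for a boron-oxygen bond and a carbon-carbon sigma bond. It thought the boron-oxygen bond would be especially strong, and it expected a clearly downhill step.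

To put numbers on this, what follows is electronic energy at ωB97M-V/def2-TZVP on geometries from B3LYP-D3(BJ)/def2-SVP in the gas phase wherever nothing else is named, with each barrier counted from the separated molecules. The calculation gives a 4.4 kcal/mol barrier in electronic energy above the separated molecules at ωB97M-V/def2-TZVP//B3LYP-D3(BJ)/def2-SVP in the gas phase. The blind forecast of 17.0 kcal/mol for the barrier in electronic energy above the separated molecules at ωB97M-V/def2-TZVP//B3LYP-D3(BJ)/def2-SVP in the gas phase lies 12.6 kcal/mol over the calculated value.

Now walk through the kinds of energy. The next stop is a 6.4 kcal/mol barrier in electronic energy with zero-point energy above the separated molecules at ωB97M-V/def2-TZVP//B3LYP-D3(BJ)/def2-SVP in the gas phase. Then comes a 5.2 kcal/mol barrier in enthalpy above the separated molecules at ωB97M-V/def2-TZVP//B3LYP-D3(BJ)/def2-SVP in the gas phase. Free energy brings a 21.3 kcal/mol barrier in free energy (harmonic, 1 atm) above the separated molecules at ωB97M-V/def2-TZVP//B3LYP-D3(BJ)/def2-SVP in the gas phase.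

The treatment of low modes after Grimme gives each vibration an entropy between that of a harmonic oscillator and that of a free rotor, closer to the rotor the softer the vibration, while zero-point energy and enthalpy stay harmonic. That treatment brings a 20.9 kcal/mol barrier in free energy (low modes after Grimme, 1 atm) above the separated molecules at ωB97M-V/def2-TZVP//B3LYP-D3(BJ)/def2-SVP in the gas phase. Changing the standard state gives a 19.4 kcal/mol barrier in free energy (harmonic, 1 M) above the separated molecules at ωB97M-V/def2-TZVP//B3LYP-D3(BJ)/def2-SVP in the gas phase. With the Grimme treatment kept, the same change gives a 19.1 kcal/mol barrier in free energy (low modes after Grimme, 1 M) above the separated molecules at ωB97M-V/def2-TZVP//B3LYP-D3(BJ)/def2-SVP in the gas phase.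

The path also shows a 12.5 kcal/mol barrier in electronic energy above the complex of the two partners at ωB97M-V/def2-TZVP//B3LYP-D3(BJ)/def2-SVP in the gas phase. On the free-energy side stands a 16.3 kcal/mol barrier in free energy (harmonic, 1 M) above the complex of the two partners at ωB97M-V/def2-TZVP//B3LYP-D3(BJ)/def2-SVP in the gas phase. The Grimme treatment there gives a 15.2 kcal/mol barrier in free energy (low modes after Grimme, 1 M) above the complex of the two partners at ωB97M-V/def2-TZVP//B3LYP-D3(BJ)/def2-SVP in the gas phase. As for the gap between the two zeros, counted from the complex of the two partners the barrier in electronic energy at B3LYP-D3(BJ)/def2-SVP in the gas phase is 11.2 kcal/mol higher than counted from the separated molecules. One caution: in a basis of this size each partner borrows the other's basis functions once the two are close, which lowers the complex and the transition state by a few kcal/mol against the separated molecules (basis-set superposition).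

Where does the step lead? The path ends with a -35.9 kcal/mol reaction energy in electronic energy between the minima at the two ends of the path at ωB97M-V/def2-TZVP//B3LYP-D3(BJ)/def2-SVP in the gas phase. The geometry method gives a -35.5 kcal/mol reaction energy in electronic energy between the minima at the two ends of the path at B3LYP-D3(BJ)/def2-SVP in the gas phase. The two sides stand at a -46.6 kcal/mol reaction energy in electronic energy between the separate, relaxed molecules of the two sides at ωB97M-V/def2-TZVP//B3LYP-D3(BJ)/def2-SVP in the gas phase. The blind forecast of -30.0 kcal/mol for the reaction energy in electronic energy between the separate, relaxed molecules of the two sides at ωB97M-V/def2-TZVP//B3LYP-D3(BJ)/def2-SVP in the gas phase lies 16.6 kcal/mol over the calculated value.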